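Look at the reaction as drawn, `C[C:4](O)=[O:6].C[N:5](N)[C:8](=O)O>>C[C:4](O)([O:6][C:8](=O)O)[N:5](C)N`: a methyl group and a hydroxyl group sit on C4, a methyl group and an amino group sit on N5, and a hydroxyl group and a carbonyl oxygen sit on C8.

The steps of one class all share one pattern of changing bonds between the same elements; in this step a carbon-nitrogen bond forms, a carbon-oxygen bond forms, a carbon-nitrogen bond breaks and a carbon-oxygen double bond becomes a single bond; the members are steps that start from two molecules, taken from a public data set and computed anew. Of a structure only the changing bonds, and which of them have an atom in common, decide on membership; 10 non-hydrogen atoms is the largest member's size.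

What are the two molecules? One is acetic acid: C4 is its carboxyl carbon, and O6 is the oxygen double-bonded to that carbon. The other is a carbamic acid: C8 is its carboxyl carbon, and N5 is the nitrogen bonded to C8. The amino group on N5 gives this molecule a nitrogen-nitrogen bond.

Which bonds change at N5? In the carbamic acid, N5 is bonded to C8; in the product, it is bonded to C4. The N5-C8 bond breaks, and the new N5-C4 bond forms in the same step.

And at O6? The new C8-O6 bond forms, and C4-O6 drops to a single bond.

How are the reacting atoms arranged at the saddle point? C4, O6, C8 and N5 form a ring of four atoms there, and each side of that ring is one of the four changing bonds.

What is new in the product? C4 now bears four singly bonded groups: the methyl group, the hydroxyl group, O6 and N5. O6 bridges C4 and C8. C8 bears O6, its carbonyl oxygen and its hydroxyl group, with nitrogen gone from it. N5 bears C4, its methyl group and its amino group.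

In this class two molecules meet at the saddle point; its barriers here are measured from the separated molecules, at B3LYP-D3(BJ)/def2-SVP, on that level's own geometries and harmonic frequencies, each gas ideal at 1 atm, 298.15 K. To the electronic barrier are added the changes in zero-point energy and thermal enthalpy and the entropy term, which is minus the temperature times the change in entropy. The electronic barrier of this step, 40.5 kcal/mol, becomes 55.7 kcal/mol in free energy: the correction amounts to +15.2 kcal/mol. +15.5 kcal/mol is the entropy term by itself: where two molecules moved and turned freely, one unit does so at the saddle point, and the rest has become vibration. Counted over 120 of the class's steps, the correction has a median of +14.0 kcal/mol; the middle four fifths reach from +11.8 kcal/mol to +15.4 kcal/mol; the step told here lies inside that range. On a further step of the class add 14.0 kcal/mol to the electronic barrier and keep a margin of 2.2 kcal/mol: that held in at least four of five counted steps. Here: 40.5 kcal/mol plus 14.0 kcal/mol makes 54.5 kcal/mol, against 55.7 kcal/mol computed: 1.2 kcal/mol apart, inside the margin.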